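`O=C(C(F)(F)F)[C@:2]1(C(F)(F)F)[CH2:6][C:8](=O)[O:9]1`

The question is how the ring of this lactone comes apart, which ring bond gives way first, and how high the barrier is.

C2 carries a trifluoromethyl group and a trifluoroacetyl group, and it is bonded to the ring oxygen O9 and to the methylene carbon C6. Next to C6 stands C8, the carbonyl carbon of the ring, and C8 is joined to O9. The ring of the reactant has four members. C2 bears no hydrogen, and C6 bears two.

The step as drawn is `O=C(C(F)(F)F)[C@:2]1(C(F)(F)F)[CH2:6][C:8](=O)[O:9]1>>O=[C:8]=[CH2:6].O=C(C(F)(F)F)[C:2](C(F)(F)F)=[O:9]`.

Reading the two sides against each other, C6-C2 breaks and O9-C8 breaks. C6-C8 rises to a double bond, and C2-O9 rises to a double bond. Both bonds that break lie in the ring, so no ring is left on the right-hand side. C6 and C8 leave as the ketene `C=C=O`. O9 stays with C2, and both fluorinated groups stay on C2 in the carbonyl compound `O=C(C(=O)C(F)(F)F)C(F)(F)F`.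

The step drawn here, read from left to right, is a [2+2] cycloreversion of a beta-lactone to a ketene and a carbonyl compound.

From the structures one would expect the two fluorinated groups on C2 to decide which bond leads. The forecaster reasoned that cleaving C6-C2 would place negative charge on C6 and leave C2 cationic, and that the two groups would destabilize this badly. It reasoned that cleaving O9-C8 would put negative charge on O9, and that the same groups would stabilize this charge very well. C8 should meanwhile find stabilization from its own oxygen. The forecaster concluded that O9-C8 would stretch first and most, and that C6-C2 would follow later. The forecaster judged the cleavage to be a single concerted process, with one transition state and no intermediate. The forecaster reasoned that two stable bonds would be lost and only a relatively weak ketene pi system gained, mistakenly leaving out the new C2-O9 pi bond, and so judged the reaction strongly endothermic and expected a late transition state. The forecaster expected the good leaving character of the oxygen to moderate the barrier.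

Now to the calculation, followed from the reactant end of the path. For the energies that come next, barriers are counted from the minimum at the reactant end of the path; unless something else is named they are given in electronic energy, in the gas phase, at B3LYP-D3(BJ)/def2-SVP. For the state of the bonds, the bond orders are of Wiberg's kind, in the IAO basis and the charges are IAO charges.

The bonds to watch on the way up are C6-C2 and O9-C8. At 26% of the stretch of the path in which the bonds change the electronic energy at B3LYP-D3(BJ)/def2-SVP in the gas phase is 31.9 kcal/mol above the minimum at the reactant end of the path, with C6-C2 at 1.58 Å (bond order 0.91), O9-C8 at 1.87 Å (0.58).

Where does the transition state lie? The transition state lies at 54% of the stretch of the path in which the bonds change. What do the two ring bonds look like at that place? At 54% of the stretch of the path in which the bonds change the electronic energy at B3LYP-D3(BJ)/def2-SVP in the gas phase is 52.6 kcal/mol above the minimum at the reactant end of the path, with C6-C2 at 1.84 Å (bond order 0.56), O9-C8 at 2.28 Å (0.16).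

Crossing the saddle point means a barrier in electronic energy above the minimum at the reactant end of the path at B3LYP-D3(BJ)/def2-SVP in the gas phase that comes to 52.6 kcal/mol. Beside it stands a barrier in electronic energy above the minimum at the reactant end of the path at ωB97M-V/def2-TZVP//B3LYP-D3(BJ)/def2-SVP in the gas phase that comes to 53.2 kcal/mol. On the height of this climb, the blind forecast of 38.0 kcal/mol for the barrier in electronic energy above the minimum at the reactant end of the path at B3LYP-D3(BJ)/def2-SVP in the gas phase was 14.6 kcal/mol too low. Regarding the position of the saddle point, the blind forecast that the transition state would be late holds: judged by how far the bond changes have come, the transition state is late.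

How many stages does the path pass through? The forecast that the path would run in one stage holds: the path runs in one stage.

Do the two ring bonds change together or one after the other? O9-C8 reaches half of its change at 32% of the stretch of the path in which the bonds change. C6-C2 reaches half of its change at 58% of that stretch. At the transition state, C6-C2 is less advanced than O9-C8. Turning to the sequence, the blind forecast that O9-C8 would change before C6-C2 along the path holds: along the path C6-C2 lags behind O9-C8.

The last place to look lies past the saddle point. What remains there of C6-C2 and O9-C8? At 99% of the stretch of the path in which the bonds change the electronic energy at B3LYP-D3(BJ)/def2-SVP in the gas phase is 35.6 kcal/mol above the minimum at the reactant end of the path, with C6-C2 at 2.48 Å (bond order 0.11), O9-C8 at 2.75 Å (0.02).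

At 99% of that stretch the path is not yet at its end: the energy there lies 5.9 kcal/mol above the minimum at the product end of the path. The calculation gives a reaction energy in electronic energy between the minima at the two ends of the path at B3LYP-D3(BJ)/def2-SVP in the gas phase that comes to 29.7 kcal/mol.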